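In `CS[C:6]#[CH:2].C[S:3][OH:8]>>CS/[CH:6]=[CH:2]/[S@@:3](C)=[O:8]`, the bonds to make are C6-H8 and C2-S3, and the bond to break is O8-H8. The step drawn here, read from left to right, is a syn addition of a sulfenic acid to an alkyne over five centres, giving the vinyl sulfoxide. In the alkyne, C6 carries a methylthio group, and C2, the terminal carbon, carries a hydrogen of its own. In the sulfenic acid, S3 bears a methyl group and O8, and O8 bears H8. C6-C2 is drawn triple on the left and double on the right. The sulfur-oxygen bond of the acid is drawn single, and in the product it is drawn double. In the product, C6 holds the methylthio group and the former H8, while C2 holds its hydrogen and S3. The methylthio group and S3 are drawn trans across the alkene, and S3 is drawn as a stereocentre, with its methyl group, O8 and C2 around it. Each barrier stands above the separated molecules; no structure was relaxed in a solvent model: each such model acts on the gas-phase geometries as they are; the barriers told here are electronic energies, all at B3LYP-D3(BJ)/def2-SVP. This step's barrier stands at 3.8 kcal/mol in the gas phase and at 5.5 kcal/mol in a conductor-like polarizable continuum model of toluene: the change of medium shifts the barrier by +1.7 kcal/mol. Among the steps counted for the class, 338 in all, the shifts centre on a median of +1.8 kcal/mol, with eight of ten inside +1.4 kcal/mol to +2.1 kcal/mol; this step is one of the counted; it lies within that span. When a further step of the class is taken up, add 1.8 kcal/mol to the value in the gas phase, and the result estimates that step's barrier in the conductor-like model of toluene; the margin on that is 0.4 kcal/mol, the span's greatest distance from the median; the margin is on the shift alone, not on how true the continuum model is. Carried out on this step, the rule gives 3.8 kcal/mol plus 1.8 kcal/mol, that is 5.6 kcal/mol; the calculation in the conductor-like model of toluene gives 5.5 kcal/mol; the two lie 0.1 kcal/mol apart, inside the margin; without the 1.8 kcal/mol of the rule the gap is 1.7 kcal/mol.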